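The bonds to be made and broken are read from the reaction as drawn: `C[C:6](/[CH:9]=[N:2]/c1ccc(C2OCCO2)cc1)=[N+:3]=[N-:7]>>C[c:6]1[cH:9][n:2](-c2ccc(C3OCCO3)cc2)[n:7][n:3]1`. The step drawn here, read from left to right, is a ring closure of an alpha-diazoimine to a 1,2,3-triazole. N2-N7 is the one new bond, and no bond breaks: every pair of atoms joined in the reactant stays joined in the product. The other changes are changes of bond order. C9-C6, a single bond in the reactant, gains double-bond character. N2-C9, the double bond of the imine, drops to a single bond, and so does the C6-N3 double bond of the diazo group. N3-N7 is drawn as a double bond of the diazo group in the reactant and as a ring bond in the product. The open chain of the reactant runs N7, N3, C6, C9, N2. N7 is the terminal atom of the diazo group and carries the formal negative charge; N3, the central atom, carries the formal positive charge and is doubly bonded to both of its neighbours, N7 and C6. Besides N3 and C9, C6 bears a methyl group. C9 bears one hydrogen atom. N2 bears a phenyl ring, and at the position para to N2 that ring carries a cyclic acetal: a saturated five-membered ring of three carbon atoms and two oxygen atoms, attached through the carbon that stands between the two oxygens. The product holds a new five-membered ring of C6, C9, N2, N7 and N3, and its formal charges are gone: N2 is a ring nitrogen bearing the aryl group, C6 keeps the methyl group, C9 keeps its hydrogen, and N3 and N7 bear no substituent. Electronic energies in the gas phase, barriers from the minimum at the reactant end of the path; both levels on geometries from B3LYP-D3(BJ)/def2-SVP. From M06-2X/def2-TZVP to ωB97M-V/def2-TZVP this step's barrier goes from 11.1 kcal/mol to 8.9 kcal/mol: by -2.2 kcal/mol. For that change the class's median is -2.2 kcal/mol over 31 steps computed alike; eight of ten lie between -2.3 kcal/mol and -2.2 kcal/mol; this step lies at the upper edge of that span. A next step of this class computed alike: its barrier at M06-2X/def2-TZVP plus the class's median, give or take 0.1 kcal/mol, is what to expect at ωB97M-V/def2-TZVP: it held in eight of ten or more of these steps. For this step too the sum came within the allowance: 8.9 kcal/mol, 0.0 kcal/mol from its barrier at ωB97M-V/def2-TZVP; with nothing added the two barriers lie 2.2 kcal/mol apart; this step is one of the 31 steps counted.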